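What happens in the step `F[C:8]([CH+]/[CH:4]=[CH:1]/F)=[CH2:6]>>F[C+:8]1C=[CH:4][C@H:1](F)[CH2:6]1`, and how high is its barrier? As drawn, fluorine sits on two of the labelled carbons: C1 carries one fluorine and one hydrogen, and C8 carries one fluorine and no hydrogen. C6, the partner of C8 in a double bond, is a methylene end with two hydrogens. C4 carries one hydrogen and is the partner of C1 in the second double bond. Between C8 and C4 lies one unlabelled carbon with one hydrogen, and it bears the positive charge as drawn. The step drawn here, read from left to right, is a 4 pi electrocyclic ring closure of a pentadienyl cation.

The reactant `[CH2:6]=[C:8](F)[CH+]/[CH:4]=[CH:1]/F` is an open-chain cation with no ring. Its five carbons run in a row: C6, C8, the charged carbon, C4, C1. Each double bond stands next to the charged carbon, whose bonds to C8 and to C4 are drawn single. The two ends of this chain, C6 and C1, are the atoms that become bonded: C6-C1 forms, and a ring closes. C6-C8 drops to a single bond. C4-C1 also drops to a single bond. Each fluorine stays on its carbon.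

The product `F[C+:8]1C=[CH:4][C@H:1](F)[CH2:6]1` has a five-membered carbon ring, closed by the new C6-C1 bond. C1 is now a stereocentre bearing fluorine and hydrogen, and C6 is a ring methylene. C4 has its double bond to the carbon that bore the charge in the reactant, and the positive charge stands on C8, beside its fluorine.

Counted from the reactant at its lowest located minimum: electronic energies, gas phase, geometries from B3LYP-D3(BJ)/def2-SVP throughout. Between B3LYP/def2-SVP and B3LYP-D3(BJ)/def2-SVP this step's barrier moves by -1.6 kcal/mol: from 17.0 kcal/mol to 15.4 kcal/mol. In its class, 188 steps computed alike, the same change comes to -1.3 kcal/mol in the median and to between -2.4 kcal/mol and -0.2 kcal/mol in eight of ten: this step lies inside that span. What to allow for on a next step of this class computed alike: 1.1 kcal/mol around the barrier at B3LYP/def2-SVP with the class's median added, as in eight of ten or more of these steps. On this step itself 17.0 kcal/mol with the median added gives 15.7 kcal/mol, 0.3 kcal/mol from the 15.4 kcal/mol at B3LYP-D3(BJ)/def2-SVP: within that allowance; taken as it is, the barrier at B3LYP/def2-SVP misses that at B3LYP-D3(BJ)/def2-SVP by 1.6 kcal/mol; this step is itself among the 188 steps counted.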